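`CN(C)C(=O)[C:5](/[CH:3]=[N:9]/C)=[N+:2]=[N-:7]`

A dimethylamide group sits on the reacting carbon C5 in the reaction as drawn: `CN(C)C(=O)[C:5](/[CH:3]=[N:9]/C)=[N+:2]=[N-:7]>>CN(C)C(=O)[c:5]1[cH:3][n:9](C)[n:7][n:2]1`. The step drawn here, read from left to right, is a ring closure of an alpha-diazoimine to a 1,2,3-triazole. The reactant `C/[N:9]=[CH:3]/[C:5](=[N+:2]=[N-:7])C(=O)N(C)C` holds no ring. C5 has three neighbours: the carbonyl carbon of the amide, the diazo nitrogen N2 and the imine carbon C3. The diazo group runs from C5 through N2 to the terminal nitrogen N7; as drawn, N2 carries a formal positive charge and N7 a formal negative charge. C3 bears one hydrogen and is doubly bonded to N9, and N9 bears a methyl group. The amide nitrogen bears two methyl groups, and no bond of the amide group changes in the reaction as drawn. The atoms N7, N2, C5, C3 and N9 make up a chain of five, with N7 and N9 at its two ends. Those two ends are the atoms that must join. One bond forms, N9-N7, and it closes the ring. No bond breaks. Written with localised bonds, C3-C5 gains double-bond character, and N9-C3 and C5-N2 each drop to a single bond. The new five-membered ring of the product `CN(C)C(=O)[c:5]1[cH:3][n:9](C)[n:7][n:2]1` carries the dimethylamide group on C5, the hydrogen on C3 and the methyl group on N9, while N2 and N7 bear no substituent and the formal charges of the diazo group are gone. The geometries come from B3LYP-D3(BJ)/def2-SVP; the barriers, electronic energies in the gas phase, count from the reactant at its lowest located minimum. This step's barrier reads 6.0 kcal/mol at B3LYP/def2-SVP and 5.7 kcal/mol at B3LYP-D3(BJ)/def2-SVP, a move by -0.3 kcal/mol. The 64 steps of its class computed alike show -0.6 kcal/mol in the median for that change, eight of ten between -1.0 kcal/mol and +0.2 kcal/mol: this step lies inside that span. A next step of this class computed alike: its barrier at B3LYP/def2-SVP plus the class's median, give or take 0.8 kcal/mol, is what to expect at B3LYP-D3(BJ)/def2-SVP: it held in eight of ten or more of these steps. For this step the sum is 5.4 kcal/mol and the barrier at B3LYP-D3(BJ)/def2-SVP 5.7 kcal/mol: 0.3 kcal/mol apart, within the allowance.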